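Start with the drawn structures. In `C[C:3]([C:4](N)=[O:7])=[C:2](O)O` the carbon C2 bears two hydroxy groups and is double-bonded to C3; C3 in turn is joined to the amide carbon C4, whose carbonyl oxygen is O7. The step is `C[C:3]([C:4](N)=[O:7])=[C:2](O)O>>C[C:3]1=[C:4](N)[O:7][C:2]1(O)O`. The new bond C2-O7 forms and closes a ring of four atoms. On the way C2-C3 drops to a single bond, C4-C3 rises to a double bond, and C4-O7 drops to a single bond. The other reactant, `N[C:4](=[O:7])[C:3](O)=[C:2](O)O`, does the same thing, and the one change is the group on C3: methyl in one case, hydroxy in the other. C3 takes no new bond itself, but it sits in the ring, next to C2 and next to C4.

What would this swap do to the climb? The forecaster mistakenly reasoned that a hydroxy group at this position would feed electron density through the double bond into the carbonyl group and so stabilise the open reactant; in fact a hydroxy group on C3 donates through the double bond onto C2, not into the carbonyl group. It reasoned that this supposed stabilisation would go missing as the carbonyl oxygen turns into a ring ether oxygen, so that the climb should grow. The methyl group was thought to be a weak donor whose effect on reactant and transition state would roughly cancel. From this one would expect the methyl compound to close with the easier climb, by a small margin.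

For the energies, energies are given in electronic energy at ωB97M-V/def2-TZVP//B3LYP-D3(BJ)/def2-SVP in the gas phase, unless something else is named, and a barrier is counted from the minimum at the reactant end of the path. On the order of the two barriers: the blind forecast that the methyl member would have the lower barrier holds: the barrier in electronic energy above the minimum at the reactant end of the path at ωB97M-V/def2-TZVP//B3LYP-D3(BJ)/def2-SVP in the gas phase for the hydroxy member, 54.7 kcal/mol, is higher than that for the methyl member, 53.2 kcal/mol. Put as a difference, the barrier in electronic energy above the minimum at the reactant end of the path at ωB97M-V/def2-TZVP//B3LYP-D3(BJ)/def2-SVP in the gas phase of the hydroxy member lies 1.5 kcal/mol above that of the methyl member. On the size of that gap: the blind forecast of 2.5 kcal/mol for the gap by which the methyl member would lie below the other, both barriers taken in electronic energy above the minimum at the reactant end of the path at ωB97M-V/def2-TZVP//B3LYP-D3(BJ)/def2-SVP in the gas phase, came out 1.0 kcal/mol too large, which counts as a hit.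

Now the transition states. As to where they lie along the path, the transition state is central in both members. For what comes next, bond orders are Wiberg bond orders in the IAO basis and charges are IAO charges, at B3LYP-D3(BJ)/def2-SVP. The forming bond comes up at once, and the two members are about the same in the share of its change in bond order that C2-O7 has made and the charge on O7, all at the transition state. The carbon end of that bond is next door to the changed group, and here the charge on C2 at the transition state of the hydroxy member, 0.55 e, is more negative than that at the transition state of the methyl member, 0.58 e. At the end of the step, the reaction energy in electronic energy between the minima at the two ends of the path at ωB97M-V/def2-TZVP//B3LYP-D3(BJ)/def2-SVP in the gas phase for the hydroxy member, 47.2 kcal/mol, is higher than that for the methyl member, 45.5 kcal/mol. With the geometry's own method the calculation gives a barrier of 57.7 kcal/mol in electronic energy above the minimum at the reactant end of the path at B3LYP-D3(BJ)/def2-SVP in the gas phase for the methyl member. Its counterpart is a barrier of 59.3 kcal/mol in electronic energy above the minimum at the reactant end of the path at B3LYP-D3(BJ)/def2-SVP in the gas phase for the hydroxy member.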